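`c1ccc([C:4]([CH:2]=[C:9]=[O:6])=[O:5])cc1.Cl[C:3]#[CH:10]`

As drawn, a phenyl group and the oxygen O5 sit on C4, C2 carries one hydrogen between C4 and the ketene carbon C9, and on the other molecule chlorine sits on C3 and hydrogen on C10: `c1ccc([C:4]([CH:2]=[C:9]=[O:6])=[O:5])cc1.Cl[C:3]#[CH:10]>>Cl[c:3]1[o:5][c:4](-c2ccccc2)[cH:2][c:9](=[O:6])[cH:10]1`.

The step drawn here, read from left to right, is a [4+2] cycloaddition of an alpha-oxoketene with an alkyne to a 4H-pyran-4-one.

What is each molecule? On the left, C9 is double-bonded to both C2 and O6, which makes the ketene unit, and C2 is attached to the ketone carbon C4, double-bonded to O5. The partner is the smallest chlorinated alkyne, with C3 and C10 joined by a triple bond. The right side holds one molecule, a six-membered ring with one oxygen in it. Its ring runs from O5 to C4, C2, C9, C10 and C3, and back to O5, with O6 as the carbonyl oxygen on C9.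

Which bonds are new? O5-C3 forms, joining the ketone oxygen to the carbon that bears chlorine. C9-C10 forms, joining the ketene carbon to the alkyne carbon that bears hydrogen.

Which bonds are gone? No link between two atoms is gone on the product side; the drawn orders differ instead. O5-C4 drops to a single bond, C2-C9 drops to a single bond, and C4-C2 rises to a double bond. C3-C10, triple in the alkyne, is drawn double in the ring.

All energies are electronic energies in the gas phase; each reaction energy is taken between the separate, relaxed molecules of the two sides; the two levels differ in how the energy is computed, not in the structures: the geometries are those of B3LYP-D3(BJ)/def2-SVP. For this step the calculation gives a reaction energy of -67.9 kcal/mol at B3LYP-D3(BJ)/def2-SVP and of -61.9 kcal/mol at ωB97M-V/def2-TZVP; that is a shift of +6.0 kcal/mol. Within the class, over 277 counted steps, the shift has a median of +6.0 kcal/mol, eight of ten from +4.5 kcal/mol to +7.2 kcal/mol; this step is among those counted and lies inside that span. As to a further step of the class, add 6.0 kcal/mol to its reaction energy at B3LYP-D3(BJ)/def2-SVP to estimate the one at ωB97M-V/def2-TZVP, usually to within 1.5 kcal/mol (how far that span reaches from its median); it is the shift's spread that the margin measures: how near either level comes to the true value is another matter. Worked on this step, -67.9 kcal/mol plus 6.0 kcal/mol makes -61.9 kcal/mol: the value at ωB97M-V/def2-TZVP, to the tenth.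

How often such an estimate holds was counted on some computed cases of the class; for further cases it may hold less often.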